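The reactant `NC(N)(C[CH:3]=O)[CH:9]=[O:1]` carries two aldehyde groups. One is C3, which bears the hydrogen H3 and is joined through a methylene group to a carbon holding two amino groups. The other is C9 with its oxygen O1, attached directly to that same diamino carbon. The product `NC1(N)C[C:3](=O)[O:1][CH2:9]1` is a lactone with a ring of five atoms.

Which bonds have to change? C3-O1 forms and closes the lactone ring. C3-H3 breaks, and C9-H3 forms, so that H3 passes from one aldehyde carbon to the other. C9-O1 drops to a single bond. At the transition state the reacting atoms C3, H3, C9 and O1 make up a ring of four atoms.

What would one expect from the structures alone? The forecaster reasoned that H3 could not leave C3 until the oxygen had begun to attach there. It therefore expected O1 to bond to C3 ahead of the hydrogen shift. The forecaster pictured a single transition state on a path that would nevertheless run as ring closure followed by hydrogen migration. It expected the transition state to sit in the middle of the change, since the carbon-oxygen bond and the carbon-hydrogen bond should each be partly changed there. The forecaster thought that a four-centre transfer with nothing to activate either carbonyl group would be costly, and it expected the five-membered ring and the amino groups to ease the cost somewhat.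

Two conventions come ahead of the numbers. For the energies, barriers are counted from the minimum at the reactant end of the path; unless something else is named they are given in electronic energy, in the gas phase, at B3LYP-D3(BJ)/def2-SVP. For the bonds, the bond orders are of Wiberg's kind, in the IAO basis.

Where do the atoms stand near the reactant end of the path? The things to look at are the distance from H3 to C9 and the distance from O1 to C3: at 4% of the stretch of the path in which the bonds change the electronic energy at B3LYP-D3(BJ)/def2-SVP in the gas phase is 27.2 kcal/mol above the minimum at the reactant end of the path, with C9-H3 at 1.91 Å (bond order 0.04), C3-O1 at 2.26 Å (0.07), C3-H3 at 1.13 Å (0.83).

How high is the top of the path? The calculation gives a barrier in electronic energy above the minimum at the reactant end of the path at B3LYP-D3(BJ)/def2-SVP in the gas phase that comes to 55.2 kcal/mol. Beside it stands a barrier in electronic energy above the minimum at the reactant end of the path at ωB97M-V/def2-TZVP//B3LYP-D3(BJ)/def2-SVP in the gas phase that comes to 54.8 kcal/mol. The blind forecast of 42.0 kcal/mol for the barrier in electronic energy above the minimum at the reactant end of the path at B3LYP-D3(BJ)/def2-SVP in the gas phase was 13.2 kcal/mol too low.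

Where on the path does this top lie? In the calculation, the transition state comes at 34% of the stretch of the path in which the bonds change. The blind forecast that the transition state would be central holds: judged by how far the bond changes have come, the transition state is central.

In what sequence do the bonds change? For the bond that H3 leaves, C3-H3 reaches half of its change at 29% of the stretch of the path in which the bonds change, and for the ring-closing bond, C3-O1 reaches half of its change at 57% of that stretch. Now the sequence itself: the blind forecast that C3-O1 would change before C3-H3 along the path does not hold: along the path C3-H3 changes before C3-O1. The new bond to hydrogen can be set against the ring closure as well: along the path C9-H3 changes before C3-O1.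

What remains to be done beyond the top? The place to look is the carbon-oxygen distance, with H3 now at C9: at 77% of the stretch of the path in which the bonds change the electronic energy at B3LYP-D3(BJ)/def2-SVP in the gas phase is 13.4 kcal/mol above the minimum at the reactant end of the path, with C9-H3 at 1.10 Å (bond order 0.92), C3-O1 at 1.73 Å (0.69), C3-H3 at 2.23 Å (0.00).

Does the path divide into parts? The blind forecast that the path would run in two stages does not hold: the path has a single stage.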